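Notes to self on the fragmentation `CC[CH2:3][O:7][CH:9]=[O:8]>>[O+:8]#[C-:9].CC[CH:3]=[O:7].[H][H]`. Start with what sits where in `CC[CH2:3][O:7][CH:9]=[O:8]`. C3 is a methylene carbon: it carries an ethyl group, H3 and the ester oxygen O7. O7 links C3 to the formyl carbon C9, and C9 carries H9 and the carbonyl oxygen O8. The products are `CCC=O`, `[C-]#[O+]` and `[H][H]`, three fragments out of one molecule.

Bookkeeping of bonds, read off the drawn structures. C3-H3 breaks and C9-H9 breaks. The two hydrogens join up, and H3-H9 forms. O7-C9 breaks, which cuts the formyl carbon loose from the alkoxy part. C3-O7 rises to a double bond, giving the aldehyde, and O8-C9 rises to a triple bond, giving carbon monoxide. At the saddle point the reacting atoms C3, H3, H9, C9 and O7 form a ring of five atoms; O8 stays outside that ring, attached to C9.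

Three bonds to break and one to form in the same step. How high is the barrier, and where do the products lie against the ester? And how much does each number move when the level changes while the geometries stay those of the first optimisation?

Convention for the energies: what follows is electronic energy at B3LYP-D3(BJ)/def2-SVP in the gas phase wherever nothing else is named, with each barrier counted from the minimum at the reactant end of the path. For the climb to the saddle point the calculation gives a barrier of 69.9 kcal/mol in electronic energy above the minimum at the reactant end of the path at B3LYP-D3(BJ)/def2-SVP in the gas phase. Across the whole step it gives a reaction energy of 38.0 kcal/mol in electronic energy between the minima at the two ends of the path at B3LYP-D3(BJ)/def2-SVP in the gas phase.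

Now the two single-point levels, one functional at a time. For the one the calculation gives a barrier of 73.8 kcal/mol in electronic energy above the minimum at the reactant end of the path at M06-2X/def2-TZVP//B3LYP-D3(BJ)/def2-SVP in the gas phase. As a shift, going from B3LYP-D3(BJ)/def2-SVP to M06-2X/def2-TZVP//B3LYP-D3(BJ)/def2-SVP, in electronic energy in the gas phase, raises the barrier, counted from the minimum at the reactant end of the path, by 3.9 kcal/mol. Its end-to-end value is a reaction energy of 33.9 kcal/mol in electronic energy between the minima at the two ends of the path at M06-2X/def2-TZVP//B3LYP-D3(BJ)/def2-SVP in the gas phase.

For the other functional the calculation gives a barrier of 71.9 kcal/mol in electronic energy above the minimum at the reactant end of the path at ωB97M-V/def2-TZVP//B3LYP-D3(BJ)/def2-SVP in the gas phase. Here going from B3LYP-D3(BJ)/def2-SVP to ωB97M-V/def2-TZVP//B3LYP-D3(BJ)/def2-SVP, in electronic energy in the gas phase, raises the barrier, counted from the minimum at the reactant end of the path, by 2.0 kcal/mol. For the step as a whole it gives a reaction energy of 32.0 kcal/mol in electronic energy between the minima at the two ends of the path at ωB97M-V/def2-TZVP//B3LYP-D3(BJ)/def2-SVP in the gas phase.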